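Question: in the step `C[CH2:8][CH:2](O)[N:7](O)[CH:6]=O>>O/[N:7]=[CH:2]/O.C[CH2:8][CH:6]=O`, which bonds change between the labelled atoms, and what does the barrier of this step come to? In the reactant, C2 carries a hydroxyl group, one hydrogen and an ethyl group attached through its methylene carbon C8, and it is bonded to N7. N7 carries a hydroxyl group of its own and a formyl group, whose carbon is C6, and C6 bears one hydrogen and a doubly bonded oxygen. The bonds that change in this step: a carbon-carbon bond forms, a carbon-carbon bond breaks, a carbon-nitrogen bond breaks and a carbon-nitrogen single bond becomes a double bond; the members of its class, steps that start from one molecule, drawn from two public data sets and recomputed here, share this pattern. The sorting looks at the changing bonds and at which of them share an atom, at nothing beyond in the molecule; the members hold up to 10 non-hydrogen atoms. The reactant is an open chain with no ring, and the atoms C8, C2, N7 and C6 stand in that order along it. C8 has a methyl group as its other carbon neighbour. C2-C8 breaks, and the ethyl group is lost from C2. N7-C6 breaks, and the formyl group is lost from N7. C8-C6 is the new bond, and it joins the methylene carbon to the formyl carbon. C2-N7 rises to a double bond. At the saddle point the reacting atoms C2, C8, C6 and N7 form a ring of four atoms. One molecule gives two. The first is `C[CH2:8][CH:6]=O`, propanal, in which C6 now bears the ethyl group. The second is `O/[CH:2]=[N:7]/O`, in which C2 bears one hydrogen and a hydroxyl group, and N7 bears a hydroxyl group. In this class one molecule passes through the saddle point; level, geometries and harmonic frequencies: B3LYP-D3(BJ)/def2-SVP; an ideal gas, 298.15 K, 1 atm; barriers count from the minimum at the reactant end of the path. To the electronic barrier are added the changes in zero-point energy and thermal enthalpy and the entropy term, which is minus the temperature times the change in entropy. This step's barrier goes from 85.6 kcal/mol in electronic energy to 83.4 kcal/mol in free energy: by -2.2 kcal/mol. -3.0 kcal/mol is the median correction over 151 of the class's steps, and -4.1 kcal/mol to -1.5 kcal/mol holds four in five of them; the step told here lies inside that range. A margin of 1.5 kcal/mol around the electronic barrier less 3.0 kcal/mol took in at least four in five of these steps: keep it for a further step. The rule's answer for this step is 82.6 kcal/mol, the calculated barrier 83.4 kcal/mol; they part by 0.8 kcal/mol: inside the margin.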